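`C=CC[N+:9](=[CH2:7])[O-:8].COC[C:6]#[CH:1]>>C=CC[N:9]1[CH2:7][C:6](COC)=[CH:1][O:8]1`

`C=CC[N+:9](=[CH2:7])[O-:8].C[C:6]#[CH:1]>>C=CC[N:9]1[CH2:7][C:6](C)=[CH:1][O:8]1`

The pair shown is made of two reactions of a single class: from left to right as drawn, a 1,3-dipolar cycloaddition of a nitrone to an alkyne each time.

The two reactions differ in one group: C6 of the alkyne bears a methoxymethyl group in the methoxymethyl member and a methyl group in the methyl member. On the left-hand side of each reaction stand two separate molecules. One is the nitrone, the same in both members, with an allyl group on N9, a methylene end at C7 that is double-bonded to N9, and O8, which carries the negative formal charge while N9 carries the positive one. The other is a terminal alkyne, with the triple bond between C1, which bears a hydrogen, and C6. On the right-hand side stands one molecule, a five-membered ring of N9, C7, C6, C1 and O8. Two bonds are new there: C7-C6 and O8-C1. C7-N9 drops to a single bond, C6-C1 is a double bond on this side, and the formal charges are gone. No bond between two labelled atoms is lost outright. The changed group sits directly on C6, an atom whose bonds change, on both sides: on the alkyne carbon at the left, and on the ring carbon between C7 and C1 at the right.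

Only the level changes; the reaction energies stay electronic and in the gas phase; two reaction energies within 1.0 kcal/mol of each other are too close to call; otherwise the more negative one is named as the lower; one definition serves both members: right-hand side less left-hand side, taken between the separate, relaxed molecules of the two sides; reactants and products keep the structures optimised at B3LYP-D3(BJ)/def2-SVP, at whichever level their energy is computed.

Taken at B3LYP-D3(BJ)/def2-SVP, the reaction energy is -52.8 kcal/mol in the methoxymethyl member's case and -49.0 kcal/mol in the methyl member's; the two differ by 3.8 kcal/mol, with the methoxymethyl member the lower.

At ωB97M-V/def2-TZVP the reaction energy of the methoxymethyl member is -52.9 kcal/mol and that of the methyl member -48.8 kcal/mol, so that the methoxymethyl member lies 4.1 kcal/mol lower.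

The difference, the methyl member's reaction energy less the methoxymethyl member's, is what a formal exchange would cost or give: the methyl member's reaction forwards together with the methoxymethyl member's backwards.

As the level changes, the methoxymethyl member's reaction energy shifts by -0.1 kcal/mol, the methyl member's by +0.2 kcal/mol; the difference was +3.8 kcal/mol and becomes +4.1 kcal/mol: a change of 0.3 kcal/mol.

For 293 pairs from 297 reactions of the class, 0.7 kcal/mol is the median size of a difference's change, 0.9 kcal/mol that of a reaction energy's shift; in eight pairs out of ten the change is 1.9 kcal/mol or less; of 188 pairs with a lower member at B3LYP-D3(BJ)/def2-SVP, that member is still the lower at ωB97M-V/def2-TZVP in 174, the other one in none, and the call is too close in 14; this pair is part of that count.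

Looking ahead to the next pair of this class, the difference at ωB97M-V/def2-TZVP can be put equal to the one at B3LYP-D3(BJ)/def2-SVP, a rule that is off by 1.9 kcal/mol or less eight times out of ten; in 174 of the 188 ranked pairs the lower member stays the same; single reaction energies are shifted more, but less than twice as much: 0.9 kcal/mol against 0.7 kcal/mol in the median; agreement between the two settings is counted; the accuracy of either level is a separate matter.

In this pair the difference changes by 0.3 kcal/mol, within the rule's 1.9 kcal/mol; and the methoxymethyl member keeps the lower reaction energy from B3LYP-D3(BJ)/def2-SVP to ωB97M-V/def2-TZVP.

How often such an estimate holds was counted on some computed cases of the class; for further cases it may hold less often.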